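As drawn in `COC(=O)[C:7]1=[CH:3][C@H:9]2C[C@@H](C3CC3)[C@@H:2]1[O:5][C:6]2=O>>COC(=O)[C:7]1=[CH:2][C@H](C2CC2)C[CH:9]=[CH:3]1.O=[C:6]=[O:5]`, C7 carries a methyl ester group, C6 a carbonyl oxygen, and C2, C3 and C9 one hydrogen each; a cyclopropyl group sits on the ring carbon next to C2, and a methylene carbon stands next to C9.

As drawn, from left to right, this step is a retro-Diels-Alder loss of carbon dioxide from the bicyclic adduct of a 2-pyrone and an alkene.

What is the molecule on the left? It is bicyclic: a six-membered carbocycle spanned by a bridge of one oxygen and one carbonyl carbon. The carbocycle holds C7, C3, C9 and C2 along with the two carbons just named, and C3-C7 is its one double bond. In the bridge, O5 is bonded to C2 and to C6, and C6 is bonded to C9. C2 and C9 are the two bridgehead atoms.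

What stands on the right? Two molecules. One is a cyclohexadiene, the carbocycle with its bridge gone; the chain C2, C7, C3, C9 is its diene. The other is carbon dioxide, with C6 at its centre between O5 and the carbonyl oxygen.

Which bonds are gone, and which are new? Two bonds break: C9-C6 and C2-O5. No two atoms that stand apart on the left are bonded on the right. On the left, C2 and C9 each have four single bonds; on the right, each has one double bond within the ring. C9-C3 rises to a double bond, C7-C2 rises to a double bond, O5-C6 rises to a double bond, and C3-C7 drops to a single bond.

One set of geometries, optimised at B3LYP-D3(BJ)/def2-SVP, serves both levels; the energies are electronic, in the gas phase; each reaction energy is taken between the separate, relaxed molecules of the two sides.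

For this step the calculation gives a reaction energy of -2.4 kcal/mol at M06-2X/def2-TZVP and of -0.6 kcal/mol at ωB97M-V/def2-TZVP; the shift is +1.8 kcal/mol.

Within the class, over 384 counted steps, shifts run from +1.4 kcal/mol to +2.4 kcal/mol in eight cases of ten, with a median of +1.8 kcal/mol; this step is among those counted and lies inside that span.

For a further step of this class, its reaction energy at M06-2X/def2-TZVP plus 1.8 kcal/mol stands for the one at ωB97M-V/def2-TZVP, allowing 0.6 kcal/mol (how far that span reaches from its median); the margin tells how well the one level can stand in for the other in this class, not how accurate either is.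

Worked on this step, -2.4 kcal/mol plus 1.8 kcal/mol makes -0.6 kcal/mol: the value at ωB97M-V/def2-TZVP, to the tenth.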